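`CC(C)[C:9]#[N+:1][O-:4].C/[CH:5]=[CH:7]/C`

Let me read the structures. The nitrile oxide `CC(C)[C:9]#[N+:1][O-:4]` has an isopropyl group on C9, and its oxygen is O4. The alkene has a methyl group on C5. At C7 the two members part: the methyl member has `C/[CH:5]=[CH:7]/C` and the nitro member has `C/[CH:5]=[CH:7]/[N+](=O)[O-]`. C9-C5 forms. O4-C7 forms. The product of the methyl member, `CC(C)[C:9]1=[N:1][O:4][C@H:7](C)[C@H:5]1C`, has a five-membered ring. C7 gains a bond. The one change sits right on that reacting atom.

What would this change do? The forecaster reasoned that the filled orbital of the dipole would meet the empty orbital of the alkene. It reasoned that a nitro group on C7 would lower that empty orbital. It expected the larger coefficient of that orbital to sit on C5. The forecaster thought a methyl group on C7 would leave the empty orbital high and the interaction weaker. The forecaster expected the nitro member to have the lower barrier and guessed a value for the gap.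

Barriers are counted from the separated molecules; unless something else is named they are given in electronic energy, in the gas phase, at ωB97M-V/def2-TZVP//B3LYP-D3(BJ)/def2-SVP. For the ordering of the two members, the blind forecast that the nitro member would have the lower barrier holds: the barrier in electronic energy above the separated molecules at ωB97M-V/def2-TZVP//B3LYP-D3(BJ)/def2-SVP in the gas phase for the nitro member, 12.4 kcal/mol, is lower than that for the methyl member, 14.6 kcal/mol. The blind forecast of 5.0 kcal/mol for the gap by which the nitro member would lie below the other, both barriers taken in electronic energy above the separated molecules at ωB97M-V/def2-TZVP//B3LYP-D3(BJ)/def2-SVP in the gas phase, came out 2.8 kcal/mol too large. In the calculation, the barrier in electronic energy above the separated molecules at ωB97M-V/def2-TZVP//B3LYP-D3(BJ)/def2-SVP in the gas phase of the nitro member lies 2.2 kcal/mol below that of the methyl member.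

Now the transition states, one bond at a time. I settle the yardstick before I read any bond: by bond order is meant the Wiberg bond order in the IAO basis, by charge the IAO charge, at B3LYP-D3(BJ)/def2-SVP. C7 carries the change. I take O4-C7 now. The two members are about the same in the share of its change in bond order that O4-C7 has made and the charge on C7, all at the transition state. I move on to the other forming bond, C9-C5. The calculation finds that C9-C5 has made 31% of its change in bond order at the transition state of the methyl member. For the nitro member, C9-C5 has made 36% of its change in bond order at the transition state of the nitro member. Within that member, at the transition state of the nitro member, C9-C5 is further along than O4-C7. Where on the path do the two stand? The transition state is early in both members.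

Next I read the charges, atom by atom. At the carbon of the dipole, the charge on C9 at the transition state of the methyl member, 0.02 e, is more negative than that at the transition state of the nitro member, 0.05 e. At the alkene carbon it attacks, the charge on C5 at the transition state of the methyl member, -0.15 e, is more negative than that at the transition state of the nitro member, -0.12 e.

I check the end of the step too. Here the reaction energy in electronic energy between the separate, relaxed molecules of the two sides at ωB97M-V/def2-TZVP//B3LYP-D3(BJ)/def2-SVP in the gas phase for the methyl member, -49.5 kcal/mol, and that for the nitro member, -49.0 kcal/mol, are about the same. The geometry's own level gives a second pair of barriers: the barrier in electronic energy above the separated molecules at B3LYP-D3(BJ)/def2-SVP in the gas phase for the methyl member, 10.0 kcal/mol, is higher than that for the nitro member, 7.2 kcal/mol.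

I come back to the oxygen of the dipole. Then O4: the charge on O4 at the transition state of the nitro member, -0.29 e, is more positive than that at the transition state of the methyl member, -0.35 e. How does the charge on O4 go with the barrier in this pair?

In this pair the lower barrier in electronic energy above the separated molecules at ωB97M-V/def2-TZVP//B3LYP-D3(BJ)/def2-SVP in the gas phase goes with the less negative charge on O4 at the transition state.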